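`O=S(=O)(c1ccccc1)[CH:6]=[N+:9]=[N-:8].C/[CH:5]=[CH:4]\C=O`

Start with the ring where the bonds change: five reacting atoms at the transition state, C6, N9, N8, C5 and C4, in this reaction: `O=S(=O)(c1ccccc1)[CH:6]=[N+:9]=[N-:8].C/[CH:5]=[CH:4]\C=O>>C[C@H:5]1[N:8]=[N:9][C@@H:6](S(=O)(=O)c2ccccc2)[C@H:4]1C=O`. In that transition state the aldehyde's carbonyl group is s-cis to the reacting C5-C4 double bond.

Left side of the arrow: C6 carries one hydrogen and the phenylsulfonyl group. It is doubly bonded to N9, and N9 is doubly bonded to N8, with a formal plus on N9 and a formal minus on N8. So C6, N9 and N8 make a chain of three atoms, with C6 and N8 as its ends. The aldehyde partner supplies two atoms, the carbons of the C5-C4 double bond, drawn cis. C5 bears the methyl group and C4 bears the aldehyde group. Three atoms from one molecule and two from the other make up the five.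

Each end of the chain can meet either alkene carbon, so two pairings exist on the page. The drawn product has this one: C6-C4 forms and N8-C5 forms. C6-N9 drops to a single bond, and so does C4-C5. N8-N9 is drawn double on both sides. Both nitrogens stay in the product, so nothing leaves, and the formal charges on N8 and N9 are lost.

Now walk around the product: C5, N8, N9, C6, C4 and back to C5, a five-membered ring. C6 keeps its hydrogen and the sulfonyl group, C5 keeps the methyl group, and C4 keeps the aldehyde group. The sulfonyl carbon and the aldehyde-bearing carbon are neighbours in that ring, and the methyl-bearing carbon is bonded to N8. All three ring carbons are stereocentres as drawn.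

How high is the barrier to closing this ring?

No structure was relaxed in a solvent: each number there rests on single points at the gas-phase geometries and is set against the gas phase; energies are electronic, at B3LYP-D3(BJ)/def2-SVP, the barrier counted from the complex of the two partners; 0.5 kcal/mol or less counts as about the same. For this ring closure, the calculation gives a barrier of 19.0 kcal/mol in the gas phase. For acetonitrile, the conductor-like model leaves the barrier unchanged to the tenth of a kcal/mol; SMD lowers it by 1.5 kcal/mol: the first counts as about the same as in the gas phase. For toluene, the conductor-like model leaves the barrier unchanged to the tenth of a kcal/mol; SMD lowers it by 1.3 kcal/mol: the first counts as about the same as in the gas phase. In the conductor-like model the barrier comes out about the same in acetonitrile and in toluene: 0.0 kcal/mol apart. By charge is meant the IAO charge. The labelled atoms are C6, N9 and N8 of the diazo compound and C4 and C5 of the aldehyde partner: C6-C4 and N8-C5 are the new bonds, C6-N9 and C4-C5 each drop to a single bond, and N8-N9 is drawn double on both sides. At the transition state the labelled atoms bear 0.28 e less charge, signs aside, than at the reactant end of the path. In every 100 steps computed alike whose labelled atoms bear over 0.10 e less charge, signs aside, at the transition state, acetonitrile in the conductor-like model lowers the barrier in 30, raises it in 35 and leaves it about the same in 35: this step belongs to the 35 with about the same barrier; in SMD acetonitrile lowers this step's barrier.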